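What the forecaster had were the structures and the bonds that change; it had no calculated number. The step as drawn is `C1CC[S:6]C1.Fc1cc(F)cc([C:1](=[O:7])[O:3][OH:9])c1>>C1CC[S:6](=[O:9])C1.Fc1cc(F)cc([C:1]([OH:7])=[O:3])c1`. The step drawn here, read from left to right, is an oxidation of a sulfide or thiophene at sulfur by a peracid. Partner A is `C1CC[S:6]C1`, which bears S6, and partner B is `[O:7]=[C:1]([O:3][OH:9])c1cc(F)cc(F)c1`, which bears C1, H9, O3, O7 and O9. The ring of partner A has five atoms, one of them sulfur, and the aryl ring of partner B bears two fluorine atoms. In partner B, C1 carries the carbonyl oxygen O7 and the peroxide oxygen O3, and O3 is joined to O9, which bears H9. Read from left to right, S6-O9 and H9-O7 form, while O9-H9 and O9-O3 break.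

The forecaster pictured one concerted motion in which the sulfur lone pair would attack O9 as the proton moved across to O7. It thought the sulfur of partner A a good nucleophile. It expected the two fluorine atoms to make the carboxylate a better leaving group and to lower the barrier relative to an unsubstituted aromatic peracid. From these two features the forecaster inferred a figure for the barrier above the complex of the partners. The forecaster reasoned that oxygen transfer would be the main event and only partly advanced, so S6-O9 should stay long compared with its final length. It expected the proton to lag behind that transfer, with O9-H9 only slightly stretched and still largely intact. The forecaster concluded that the transition state would be early, since the proton would have hardly moved and S6-O9 would remain distant from its final length.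

The energies come next. The level is PBE0-D3(BJ)/def2-TZVP//B3LYP-D3(BJ)/def2-SVP in the gas phase and the energies are given in free energy (harmonic, 1 atm), unless something else is named; a barrier is counted from the complex of the two partners. The calculation arrives at a barrier in free energy (harmonic, 1 atm) above the complex of the two partners at PBE0-D3(BJ)/def2-TZVP//B3LYP-D3(BJ)/def2-SVP in the gas phase that comes to 10.8 kcal/mol. The blind forecast of 13.0 kcal/mol for the barrier in free energy (harmonic, 1 atm) above the complex of the two partners at PBE0-D3(BJ)/def2-TZVP//B3LYP-D3(BJ)/def2-SVP in the gas phase lies 2.2 kcal/mol over the calculated value. The step as a whole carries a reaction energy of -54.2 kcal/mol in free energy (harmonic, 1 atm) between the minima at the two ends of the path at PBE0-D3(BJ)/def2-TZVP//B3LYP-D3(BJ)/def2-SVP in the gas phase.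

The geometry of the saddle point is the next question. The new bond to oxygen appears with S6-O9 measuring 2.21 Å at the transition state, against S6-O9 measuring 1.53 Å at the product end of the path. The blind forecast of 2.05 Å for S6-O9 at the transition state is 0.16 Å shorter than the calculated value. The bond that carries the proton has O9-H9 measuring 1.00 Å at the reactant end of the path, then O9-H9 measuring 1.00 Å at the transition state. The forecast of 1.02 Å for O9-H9 is 0.02 Å longer than the calculated value and counts as a hit. The proton's new partner stands at H9-O7 measuring 1.73 Å, and the peroxide link has O9-O3 measuring 1.78 Å.

The energy of the distorted partners can now be examined. The electronic distortion energy of partner B at B3LYP-D3(BJ)/def2-SVP in the gas phase, 22.1 kcal/mol, is larger than that of partner A, 0.6 kcal/mol. At the saddle point the two distorted partners meet with an electronic interaction energy of -22.4 kcal/mol between the two distorted partners at the transition state at B3LYP-D3(BJ)/def2-SVP in the gas phase. The frontier orbitals give a further view of the pair: the gap from the HOMO of partner B to the LUMO of partner A at B3LYP-D3(BJ)/def2-SVP, 8.8 eV, is larger than the gap from the HOMO of partner A to the LUMO of partner B at B3LYP-D3(BJ)/def2-SVP, 3.4 eV.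

What remains is the flow of charge and the progress of the bonds. The charges are IAO charges and the bond orders are of Wiberg's kind, in the IAO basis, at B3LYP-D3(BJ)/def2-SVP. Partner A has given up 0.41 e of charge at the transition state. On the sulfur, the path opens with a charge of 0.07 e on S6 at the reactant end of the path and then comes to a charge of 0.33 e on S6 at the transition state. S6-O9 has covered 33% of the way to its product bond order, and O9-O3 has covered 44% of the way to its product bond order. H9-O7 has covered 17% of the way to its product bond order, and O9-H9 has covered 0% of the way to its product bond order. The four forming and breaking bonds have made 24% of their change in bond order on average. The blind forecast that the transition state would be early holds: the saddle point is early.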